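`C[N:3]([CH3:4])[CH2:9]C#N`

H4-H9 forms, C4-H4 breaks and C9-H9 breaks in the step drawn as `C[N:3]([CH3:4])[CH2:9]C#N>>C[N+:3]([CH2-:4])=[CH:9]C#N.[H][H]`. The class of this step gathers steps that start from one molecule, drawn from two public data sets and recomputed alike, in each of which, as here, a hydrogen-hydrogen bond forms, two carbon-hydrogen bonds break and a carbon-nitrogen single bond becomes a double bond. For the class it counts which bonds change and which of them share an atom, nothing else in the molecule; no member has more than 7 non-hydrogen atoms.

What is the starting molecule? It is `C[N:3]([CH3:4])[CH2:9]C#N`, a neutral tertiary amine with the nitrogen N3 at its centre. N3 carries three carbon groups: a methyl group, a second methyl group whose carbon is C4, and a methylene group whose carbon is C9. C4 bears three hydrogens, among them H4. C9 bears two hydrogens, among them H9, and the cyano group.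

Where do the two hydrogens of the new bond come from? Each comes from a different carbon: H4 from C4 and H9 from C9. The two carbons that part with hydrogen are both bonded to N3, so one atom stands between them.

What does the step deliver? Two species: `[H][H]`, which is molecular hydrogen, and `[CH2-:4][N+:3](C)=[CH:9]C#N`. In the second, N3 is drawn doubly bonded to C9 and bears a positive formal charge. C4 is a methylene end with a negative formal charge, and C9 bears one hydrogen beside the cyano group.

Counted from the minimum at the reactant end of the path: electronic energies, gas phase, geometries from B3LYP-D3(BJ)/def2-SVP throughout. At B3LYP-D3(BJ)/def2-SVP this step's barrier is 61.2 kcal/mol, at ωB97M-V/def2-TZVP 68.7 kcal/mol: a move by +7.5 kcal/mol. For that change the class's median is +8.4 kcal/mol over 49 steps computed alike; eight of ten lie between +6.3 kcal/mol and +10.4 kcal/mol; this step lies inside that span. For a next step of this class computed alike: add the class's median to the barrier at B3LYP-D3(BJ)/def2-SVP and allow for 2.1 kcal/mol: in eight of ten or more of these steps the sum lay that near the barrier at ωB97M-V/def2-TZVP. With nothing added this step's barriers at B3LYP-D3(BJ)/def2-SVP and at ωB97M-V/def2-TZVP lie 7.5 kcal/mol apart; the class's median added gives a sum of 69.6 kcal/mol, 0.9 kcal/mol away: within the allowance. This step belongs to the 49 steps counted.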